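`CS(=O)(=O)[N:3]=[N+:6]=[N-:9].COC(OC)[C:1]#[CH:5]`

Two bonds have to be made, N3-C5 and N9-C1, and as drawn none has to break: `CS(=O)(=O)[N:3]=[N+:6]=[N-:9].COC(OC)[C:1]#[CH:5]>>COC(OC)[c:1]1[n:9][n:6][n:3](S(C)(=O)=O)[cH:5]1`. The azide `CS(=O)(=O)[N:3]=[N+:6]=[N-:9]` supplies N3 and N9, the alkyne `[CH:5]#[C:1]C(OC)OC` supplies C5 and C1, and the product is `COC(OC)[c:1]1[cH:5][n:3](S(C)(=O)=O)[n:6][n:9]1`. In the second reaction the alkyne stays as it is and the azide becomes `C=C[N:3]=[N+:6]=[N-:9]`, giving `C=C[n:3]1[cH:5][c:1](C(OC)OC)[n:9][n:6]1`: a vinyl group stands on N3 where the first reaction has a methylsulfonyl group. That one swap sits directly on N3, an atom that takes a new bond, and N9 lies at the other end of the azide, with N6 between them.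

What does the swap do to the barrier? Does it touch the new bond at N3 and leave the one at N9 alone, or does it reach both? Does the charge on the two nitrogen ends shift? And where does each reaction finish?

Here the level is ωB97M-V/def2-TZVP//B3LYP-D3(BJ)/def2-SVP in the gas phase, energies are told in electronic energy and a barrier is measured from the separated molecules, save where something else is named. On the barrier, from the methylsulfonyl member to the vinyl member the barrier in electronic energy above the separated molecules at ωB97M-V/def2-TZVP//B3LYP-D3(BJ)/def2-SVP in the gas phase goes up by 1.1 kcal/mol, from 18.5 kcal/mol to 19.6 kcal/mol.

Now the two transition states, bond by bond. Charges are IAO charges and bond orders are Wiberg bond orders in the IAO basis, at B3LYP-D3(BJ)/def2-SVP. The bond to look at next is N3-C5, on the atom with the group. The optimised structures have N3-C5 at 2.18 Å at the transition state of the methylsulfonyl member and N3-C5 at 2.21 Å at the transition state of the vinyl member. Then N9-C1 and the two alkyne carbons: the two members are about the same in the N9-C1 distance, the charge on C5 and the charge on C1, all at the transition state.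

Inside each member, the two new bonds can be set against each other. N3-C5 at the transition state of the methylsulfonyl member, 2.18 Å, and N9-C1, 2.17 Å, are about the same, while N3-C5 at the transition state of the vinyl member, 2.21 Å, is longer than N9-C1, 2.15 Å. How evenly do they come along? N9-C1 and N3-C5 are about equally far along at the transition state of the methylsulfonyl member, and N9-C1 and N3-C5 are about equally far along at the transition state of the vinyl member. Seen along the whole path, the transition state is early in both members.

And the charge on the nitrogen that carries the group? The charge on N3 at the transition state of the methylsulfonyl member, -0.46 e, is more negative than that at the transition state of the vinyl member, -0.17 e. At the other end of the azide, the charge on N9 at the transition state of the vinyl member, -0.14 e, is more negative than that at the transition state of the methylsulfonyl member, -0.10 e.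

Where does each reaction finish? The reaction energy in electronic energy between the separate, relaxed molecules of the two sides at ωB97M-V/def2-TZVP//B3LYP-D3(BJ)/def2-SVP in the gas phase for the vinyl member, -75.2 kcal/mol, is lower than that for the methylsulfonyl member, -68.2 kcal/mol. Back to the barrier: the barrier in electronic energy above the separated molecules at B3LYP-D3(BJ)/def2-SVP in the gas phase for the methylsulfonyl member, 12.7 kcal/mol, and that for the vinyl member, 13.3 kcal/mol, are about the same.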